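`C[C:3]#[CH:9].CC(C)C[S:8][OH:6]`

C9-H6, C3-S8 and O6-H6 are the bonds at stake in `C[C:3]#[CH:9].CC(C)C[S:8][OH:6]>>CC(C)C[S@@:8]([C:3](C)=[CH2:9])=[O:6]`. The step drawn here, read from left to right, is a syn addition of a sulfenic acid to an alkyne over five centres, giving the vinyl sulfoxide.

What are the two molecules? The alkyne is propyne: C3 carries the methyl group and C9 carries one hydrogen. The sulfenic acid has an isobutyl group on S8, and S8 is joined to O6, which holds H6.

Which bonds change? H6 passes from O6 to C9: O6-H6 breaks and C9-H6 forms. At the other alkyne carbon, C3-S8 forms.

What stands at the reacting atoms in the product? C9-C3 is drawn triple on the left and double on the right. C9 is now a methylene end with two hydrogens, and C3 bears the methyl group and S8. S8 bears the isobutyl group, C3 and O6, its sulfur-oxygen bond is drawn double, and it is drawn as a stereocentre.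

Barriers are heights above the separated molecules; nothing was optimised in a solvent model: the gas-phase geometries are kept, and the energy in such a model is computed on them as they are; one level serves throughout, B3LYP-D3(BJ)/def2-SVP, and the energies are electronic. This step's barrier is 7.9 kcal/mol in the gas phase and 10.6 kcal/mol in a conductor-like polarizable continuum model of acetonitrile; the shift with the change of medium is +2.7 kcal/mol.

With 338 steps of this class counted, eight of ten shifts lie from +2.3 kcal/mol to +3.7 kcal/mol, around a median of +3.0 kcal/mol; this step, itself counted, lies within that span.

When a further step of the class is taken up, the barrier in the gas phase plus 3.0 kcal/mol serves as the estimate of the one in the conductor-like model of acetonitrile; the margin on that is 0.7 kcal/mol, the span's greatest distance from the median; the margin takes up the spread of the shift: how near a continuum model comes to a real solvent is another matter. This step's barrier by the rule is 7.9 kcal/mol plus 3.0 kcal/mol, which is 10.9 kcal/mol, while the conductor-like model of acetonitrile gives 10.6 kcal/mol; the two lie 0.3 kcal/mol apart, inside the margin; the barrier in the gas phase, left as it is, lies 2.7 kcal/mol from the value computed in the conductor-like model of acetonitrile.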